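`C/[N+:9]([CH2-:2])=[CH:7]/c1ccc([N+](=O)[O-])cc1.FC(F)(F)[C:8]#[CH:3]>>C[N:9]1[CH2:2][CH:3]=[C:8](C(F)(F)F)[C@@H:7]1c1ccc([N+](=O)[O-])cc1`

`C/[N+:9]([CH2-:2])=[CH:7]/c1ccc([N+](=O)[O-])cc1.C[C:8]#[CH:3]>>C[N:9]1[CH2:2][CH:3]=[C:8](C)[C@H:7]1c1ccc([N+](=O)[O-])cc1`

One class holds both reactions shown: taken from left to right as drawn, either one is a 1,3-dipolar cycloaddition of an azomethine ylide to an alkyne.

The single change between the two structures is the group on C8 of the alkyne: a trifluoromethyl group in the trifluoromethyl member, a methyl group in the methyl member. The left-hand side of each reaction holds two separate molecules. One is the azomethine ylide, the same in both members: N9 bears a methyl group and is bonded to the methylene end C2 and to C7, and C7 carries the nitrophenyl ring. The drawing places a positive charge on N9 and a negative charge on C2. The other molecule is the alkyne, in which C3 bears a hydrogen atom and C8 bears the varied group. The right-hand side of each reaction holds one molecule, with a five-membered ring of N9, C2, C3, C8 and C7.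

Two bonds are new on the right-hand side: C7-C8 forms and C2-C3 forms. No pair of atoms bonded on the left-hand side is parted on the right-hand side. C8-C3, drawn triple on the left-hand side, is drawn double in the ring, and the double bond drawn from the nitrogen to C7 is a single bond there. The charges on N9 and C2 are gone. On both sides of both reactions the varied group sits directly on C8, an atom whose bonds change: on the left-hand side it is an alkyne carbon, on the right-hand side a ring carbon bonded to C7 and doubly bonded to C3.

For both members the reaction energy is taken between the separate, relaxed molecules of the two sides, right-hand side less left-hand side; only the level changes; the reaction energies stay electronic and in the gas phase; the same structures, those optimised at B3LYP-D3(BJ)/def2-SVP, are used at both levels; two reaction energies within 1.0 kcal/mol of each other are too close to call; otherwise the more negative one is named as the lower.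

For the reaction energy at B3LYP-D3(BJ)/def2-SVP the calculation returns -86.4 kcal/mol for the trifluoromethyl member and -77.7 kcal/mol for the methyl member, so that the trifluoromethyl member lies 8.7 kcal/mol lower.

The trifluoromethyl member's reaction energy at B3LYP-D3(BJ)/def2-TZVP amounts to -77.4 kcal/mol, the methyl member's to -70.1 kcal/mol: the trifluoromethyl member is lower in reaction energy by 7.3 kcal/mol.

The difference, the methyl member's reaction energy less the trifluoromethyl member's, is itself a reaction energy: that of a formal exchange, the methyl member's reaction run forwards and the trifluoromethyl member's run backwards.

From B3LYP-D3(BJ)/def2-SVP to B3LYP-D3(BJ)/def2-TZVP, +9.0 kcal/mol is the shift of the trifluoromethyl member's reaction energy and +7.6 kcal/mol that of the methyl member's; the difference between the two changes by 1.4 kcal/mol, from +8.7 kcal/mol to +7.3 kcal/mol.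

For this class the count runs over 876 pairs, which draw on 582 reactions: a pair's difference changes by a median of 0.4 kcal/mol, against 7.4 kcal/mol for a reaction energy alone, both as sizes; in eight pairs out of ten the change is 0.9 kcal/mol or less; for the 763 pairs that can be ranked at B3LYP-D3(BJ)/def2-SVP, the ranking at B3LYP-D3(BJ)/def2-TZVP is the same in 738, reversed in none and too close to call in 25; the pairs counted for the class include this pair.

Looking ahead to the next pair of this class, estimate the difference at B3LYP-D3(BJ)/def2-TZVP by the one at B3LYP-D3(BJ)/def2-SVP; eight times out of ten the two lie within 0.9 kcal/mol; in 738 of the 763 ranked pairs the lower member stays the same; single reaction energies are shifted at least twice as much, 7.4 kcal/mol against 0.4 kcal/mol in the median; the 0.9 kcal/mol reflects how the differences scatter, not how accurate either level is.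

This pair: a change of 1.4 kcal/mol in the difference, outside the 0.9 kcal/mol that covers eight pairs in ten; at B3LYP-D3(BJ)/def2-SVP as at B3LYP-D3(BJ)/def2-TZVP, the lower reaction energy belongs to the trifluoromethyl member.

How often such an estimate holds was counted on some computed cases of the class; for further cases it may hold less often.

The reaction energies are better taken from ωB97M-V/def2-TZVP, which on the same geometries gives -91.1 kcal/mol for the trifluoromethyl member and -83.1 kcal/mol for the methyl member.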